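`c1coc(/[CH:4]=[CH:2]/[CH:9]=[CH2:7])c1.N#C/[CH:6]=[CH:3]/Cl`

The bonds change within a ring of six atoms, C7, C9, C2, C4, C3 and C6, and the transition state is exo. Four of these carbons belong to the diene `[CH2:7]=[CH:9]/[CH:2]=[CH:4]/c1ccco1`, in which C4 carries the furyl group and C7 is the methylene end. The other two belong to `N#C/[CH:6]=[CH:3]/Cl`, where C6 bears the cyano group and C3 the chlorine. Two bonds form: C7-C6 closes at the methylene end, and C4-C3 is the new bond next to the furyl group. In the same step C7-C9, C2-C4 and C6-C3 each drop to a single bond, and C9-C2 rises to a double bond, giving the cyclohexene `N#C[C@H]1CC=C[C@H](c2ccco2)[C@@H]1Cl`. How high is the saddle point of this step, and how does the answer depend on the kind of energy quoted and on the level used?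

A convention is needed at this point: the level is ωB97M-V/def2-TZVP//B3LYP-D3(BJ)/def2-SVP in the gas phase and the energies are given in electronic energy, unless something else is named; a barrier is counted from the separated molecules. Under it, the computed saddle point corresponds to a barrier of 20.0 kcal/mol in electronic energy above the separated molecules at ωB97M-V/def2-TZVP//B3LYP-D3(BJ)/def2-SVP in the gas phase.

The kind of energy comes next. With vibrational zero-point terms included, the same saddle point shows a barrier of 21.6 kcal/mol in electronic energy with zero-point energy above the separated molecules at ωB97M-V/def2-TZVP//B3LYP-D3(BJ)/def2-SVP in the gas phase. Thermal terms then lead to a barrier of 20.8 kcal/mol in enthalpy above the separated molecules at ωB97M-V/def2-TZVP//B3LYP-D3(BJ)/def2-SVP in the gas phase. The free energy of activation is the difference in free energy between the transition state and the chosen starting point, and it is the quantity that enters a rate expression. In the harmonic treatment the calculation yields a barrier of 34.8 kcal/mol in free energy (harmonic, 1 atm) above the separated molecules at ωB97M-V/def2-TZVP//B3LYP-D3(BJ)/def2-SVP in the gas phase. As for the size of this step in kind, going from electronic energy to free energy (harmonic, 1 atm) at B3LYP-D3(BJ)/def2-SVP in the gas phase raises the barrier, counted from the separated molecules, by 14.9 kcal/mol. With the low modes treated separately, the result is a barrier of 35.7 kcal/mol in free energy (low modes after Grimme, 1 atm) above the separated molecules at ωB97M-V/def2-TZVP//B3LYP-D3(BJ)/def2-SVP in the gas phase.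

What do other levels give on the same geometries? Side by side, with the saddle point and the minima on both sides kept as optimised at B3LYP-D3(BJ)/def2-SVP, the barrier in electronic energy above the separated molecules in the gas phase comes to 14.5 kcal/mol at B3LYP-D3(BJ)/def2-SVP, 16.5 kcal/mol at M06-2X/6-31G(d), 15.5 kcal/mol at PBE0-D3(BJ)/def2-TZVP, 19.6 kcal/mol at ωB97X-D/6-311+G(d,p) and 20.0 kcal/mol at ωB97M-V/def2-TZVP. Against the level of the geometry, in electronic energy in the gas phase, the change from B3LYP-D3(BJ)/def2-SVP to M06-2X/6-31G(d)//B3LYP-D3(BJ)/def2-SVP raises the barrier, counted from the separated molecules, by 2.0 kcal/mol. Likewise, in electronic energy in the gas phase, the change from B3LYP-D3(BJ)/def2-SVP to ωB97X-D/6-311+G(d,p)//B3LYP-D3(BJ)/def2-SVP raises the barrier, counted from the separated molecules, by 5.1 kcal/mol.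

Continuum media were also applied. For acetonitrile, going from the gas phase to the SMD (solvation model based on density) continuum model of acetonitrile at B3LYP-D3(BJ)/def2-SVP, in electronic energy, moves the barrier, counted from the separated molecules, by 0.2 kcal/mol, which counts as about the same. For toluene, going from the gas phase to the SMD (solvation model based on density) continuum model of toluene at B3LYP-D3(BJ)/def2-SVP, in electronic energy, moves the barrier, counted from the separated molecules, by 0.7 kcal/mol, which counts as about the same.

One variable remains, the standard state, and with it the calculation arrives at a barrier of 33.9 kcal/mol in free energy (low modes after Grimme, 1 M) above the separated molecules at ωB97M-V/def2-TZVP//B3LYP-D3(BJ)/def2-SVP in the gas phase.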